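The bonds to be made and broken come straight off the labels in `[CH:5]#[N+:1][CH2-:7].C[N:4](C)/[CH:9]=[CH:2]/C=O>>C[N:4](C)[C@H:9]1[CH2:7][N:1]=[CH:5][C@@H:2]1C=O`. The step drawn here, read from left to right, is a 1,3-dipolar cycloaddition of a nitrile ylide to an alkene.

The ylide `[CH:5]#[N+:1][CH2-:7]` is a chain of three atoms: C5, N1 and C7. C5 carries one hydrogen and a triple bond to N1, N1 carries the formal positive charge, and C7 is a methylene end with the formal negative charge. The alkene `C[N:4](C)/[CH:9]=[CH:2]/C=O` has a dimethylamino group on C9, attached through N4, and an aldehyde group on C2. Each of these two carbons also carries one hydrogen, and the two groups are drawn trans across the double bond C2-C9.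

Two new carbon-carbon bonds have to form. C5-C2 joins the hydrogen-bearing end of the ylide to the alkene carbon with the aldehyde group, and C7-C9 joins the methylene end to the alkene carbon with the amino group. C2-C9 drops to a single bond. As drawn, no connection between two atoms breaks, and nothing leaves either molecule.

The product `C[N:4](C)[C@H:9]1[CH2:7][N:1]=[CH:5][C@@H:2]1C=O` holds a new five-membered ring of four carbons and one nitrogen, with no formal charges and a carbon-nitrogen double bond between N1 and C5. C9 now bears the dimethylamino group and C2 the aldehyde group, each with one hydrogen, and both carbons are drawn as defined stereocentres. C7 is a ring methylene between N1 and C9.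

The geometries come from B3LYP-D3(BJ)/def2-SVP; the barriers, electronic energies in the gas phase, count from the separated molecules. This step's barrier is 8.4 kcal/mol at B3LYP-D3(BJ)/def2-SVP and 10.5 kcal/mol at ωB97M-V/def2-TZVP: it moves by +2.1 kcal/mol. That move has a median of +2.7 kcal/mol in its class (104 steps computed alike) and runs from +2.2 kcal/mol to +3.2 kcal/mol in eight of ten: this step lies under the lower end of that span. The barrier at B3LYP-D3(BJ)/def2-SVP with the class's median added came within 0.5 kcal/mol of the barrier at ωB97M-V/def2-TZVP in eight of ten or more of these steps: allow for as much on a next step of the class. This step's own sum, 11.1 kcal/mol, misses its barrier at ωB97M-V/def2-TZVP by 0.6 kcal/mol: more than the allowance; with nothing added the two barriers lie 2.1 kcal/mol apart; this step is one of the 104 steps counted.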